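The bonds to be made and broken carry their atom labels in the reaction as drawn: `C1C[C:8](=[O+:1][O-:6])C1.Fc1ccc(C[NH2:7])cc1>>Fc1ccc(C[NH:7][C:8]2([O:1][OH:6])CCC2)cc1`. The step drawn here, read from left to right, is an addition of an N-H bond across a carbonyl oxide.

On the product side two bonds are new, C8-N7 and O6-H7, and one is gone, N7-H7. C8-O1 drops to a single bond. The carbonyl oxide on the left has a four-membered ring of carbon atoms: C8 and three methylene carbons make up the ring, and C8 carries the chain of O1 and O6 outside it. As drawn, O1 is double-bonded to C8 and bears a formal positive charge, while the terminal O6 bears a formal negative charge. Its partner is an amine: N7 carries two hydrogens, H7 among them, and a methylene group joined to a benzene ring. That ring has a fluorine atom on the carbon para to the methylene group. H7 passes from N7 to O6. The product is one molecule with no formal charge on any atom. In it C8 has four single bonds, to N7, to O1 and to its two ring neighbours. O1 links C8 to O6, and O6 ends the chain with the former H7 on it, a hydroperoxy group. N7 stands between C8 and the benzylic methylene group and bears one hydrogen.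

The energies are electronic, in the gas phase; a reaction energy is the difference between the separate, relaxed molecules of the two sides; the two levels differ in how the energy is computed, not in the structures: the geometries are those of B3LYP-D3(BJ)/def2-SVP. At M06-2X/def2-TZVP this step's reaction energy is -50.0 kcal/mol; at ωB97M-V/def2-TZVP it is -49.5 kcal/mol, a shift of +0.5 kcal/mol. Among the 41 steps counted for this class, shifts run from +0.4 kcal/mol to +1.6 kcal/mol in eight cases of ten, with a median of +0.9 kcal/mol; this step, one of those counted, lies inside that span. As to a further step of the class, the class's rule gives that step's reaction energy at ωB97M-V/def2-TZVP as the one at M06-2X/def2-TZVP plus 0.9 kcal/mol, give or take 0.7 kcal/mol, that span's farthest reach from its median; that margin is on the change of level alone; 0.7 kcal/mol of margin on a median of 0.9 kcal/mol is more than half: what carries to a further step is the direction of the shift more than its size. On this step: -50.0 kcal/mol plus 0.9 kcal/mol gives -49.1 kcal/mol, where ωB97M-V/def2-TZVP gives -49.5 kcal/mol; the difference, 0.4 kcal/mol, is inside the margin; taken over unchanged, the value at M06-2X/def2-TZVP would lie 0.5 kcal/mol from the one at ωB97M-V/def2-TZVP.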